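`COC(=O)C[N+:9]([BH3-:1])=[C:3](C)C`

The bonds to be made and broken are H1-C3 and B1-H1, in `COC(=O)C[N+:9]([BH3-:1])=[C:3](C)C>>COC(=O)C[N:9]([BH2:1])[CH:3](C)C`. As drawn, from left to right, this step is a hydride shift from boron to carbon in the Lewis adduct of a borane and an imine. The step starts from the Lewis adduct of the borane and the imine, and the B-N bond stays; the saddle point and the path are computed here for that adduct alone, in the gas phase.

What stands on the left? One molecule, neutral overall, with two formal charges in its drawing: plus on N9 and minus on B1. Three hydrogens sit on B1, and H1 is one of them. N9 is tied to C3 by a double bond. Two methyl groups stand on C3, the carbon that is to receive H1. A methylene group on N9 leads to a methyl ester group.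

What stands on the right? Again one molecule, and its drawing carries no formal charge. Two hydrogens remain on B1, which now has three bonds as drawn. C3 now carries the former H1 beside its two methyl groups, which makes an isopropyl group on N9.

Which way does each bond go? H1-C3 is the new bond on the product side, joining a hydrogen to the carbon of the former imine. B1-H1 is gone from that side. C3-N9 drops to a single bond. The ester group takes no part in any of these changes.

The two reaction energies told here are taken between the reactant and the product, each at its lowest located minimum, as the product side's energy less the reactant side's; everything here is at B3LYP-D3(BJ)/def2-SVP in the gas phase, the geometries and harmonic frequencies too; in this class one molecule becomes another. For this step the calculation gives a reaction energy of -23.8 kcal/mol in electronic energy and of -21.4 kcal/mol with zero-point energy: its correction is +2.4 kcal/mol. Every vibration keeps some energy even at absolute zero, its zero-point energy, and the correction is the change of that energy; the number of molecules stays the same, so no free motion is traded for vibration: the correction comes from vibrations that have grown stiffer or softer. Leaving the class aside and counting all 17,607 computed steps in which one molecule becomes another, none larger than 26 non-hydrogen atoms, the median correction is 0.0 kcal/mol, four in five from -0.9 kcal/mol to +1.9 kcal/mol; for any such step of a class not counted here the rule by the count of molecules lets the electronic reaction energy stand as the estimate; margin 1.9 kcal/mol. In this one class 108 steps are counted: median correction +1.9 kcal/mol, four fifths of them between +1.1 kcal/mol and +2.8 kcal/mol; this step's own correction lies inside that range. The class's own rule puts the reaction energy with zero-point energy of a further step of the class at its electronic reaction energy plus 1.9 kcal/mol, margin 0.9 kcal/mol, and at least four in five of the counted corrections lie that near the median; neither margin says how accurate a reaction energy is at this level: each measures the spread of the correction. Worked on this step, the rule by the count of molecules keeps -23.8 kcal/mol; the calculation has -21.4 kcal/mol; the two lie 2.4 kcal/mol apart, outside the count's margin of 1.9 kcal/mol. By the class's median, -23.8 kcal/mol plus 1.9 kcal/mol, the estimate for this step is -21.9 kcal/mol: a gap of 0.5 kcal/mol to the computed -21.4 kcal/mol, inside the class's margin of 0.9 kcal/mol; on this step the class's rule is the closer of the two.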